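I start with the drawing. The two dienes are `C[C:2]1=[CH:3][CH:5]=[CH:7]C1` and `Cl[C:2]1=[CH:3][CH:5]=[CH:7]C1`, both five-membered rings, and the partner in each case is `[CH2:1]=[C:6](Cl)C=O`. The dienophile carries a chlorine and an aldehyde group on C6, and C1 is its methylene end. The diene carries its group on C2, methyl in one member and chloro in the other. Nothing else differs. Two bonds must form, C2-C6 and C7-C1. So the group that changes sits directly on an atom that gains a bond, and that bond ends on C6, the carbon with the chlorine and the aldehyde group. The reacting atoms C2, C3, C5, C7, C1 and C6 form a ring of six atoms at the transition state, and I follow the exo path in both members, with the aldehyde's carbonyl group s-cis to the C1-C6 double bond.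

What should the group do? The forecaster reasoned that the methyl group would act as an electron donor and raise the diene's occupied orbital. It reasoned that this should speed reaction with an electron-poor partner. The forecaster expected the chloro group to withdraw electron density and lower that orbital. It also expected a chlorine on C2 facing the chlorine on C6 to add lone-pair repulsion and an unfavourable alignment of two carbon-chlorine dipoles. The forecaster concluded that the methyl member would have the lower barrier, and it guessed a size for the gap.

The level is ωB97M-V/def2-TZVP//B3LYP-D3(BJ)/def2-SVP in the gas phase and the energies are given in electronic energy, unless something else is named; a barrier is counted from the separated molecules. On the order of the two members, the blind forecast that the methyl member would have the lower barrier holds: the barrier in electronic energy above the separated molecules at ωB97M-V/def2-TZVP//B3LYP-D3(BJ)/def2-SVP in the gas phase for the chloro member, 11.2 kcal/mol, is higher than that for the methyl member, 9.0 kcal/mol. The blind forecast of 1.5 kcal/mol for the gap by which the methyl member would lie below the other, both barriers taken in electronic energy above the separated molecules at ωB97M-V/def2-TZVP//B3LYP-D3(BJ)/def2-SVP in the gas phase, came out 0.7 kcal/mol too small, which counts as a hit.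

Taking the step from one member to the other, the barrier in electronic energy above the separated molecules at ωB97M-V/def2-TZVP//B3LYP-D3(BJ)/def2-SVP in the gas phase of the chloro member lies 2.2 kcal/mol above that of the methyl member. The geometry step has its own barriers. The barrier in electronic energy above the separated molecules at B3LYP-D3(BJ)/def2-SVP in the gas phase for the methyl member, 1.0 kcal/mol, is lower than that for the chloro member, 3.0 kcal/mol.

Now I look inside each transition state. The bond orders are of Wiberg's kind, in the IAO basis and the charges are IAO charges, at B3LYP-D3(BJ)/def2-SVP. I take the bond at the changed carbon. C2-C6 at the transition state of the methyl member, 2.86 Å, is longer than that bond at the transition state of the chloro member, 2.79 Å. I stay on that carbon. The charge on C2 at the transition state of the methyl member, 0.07 e, is more positive than that at the transition state of the chloro member, 0.00 e. Now the other new bond and the atoms around it. The two members are about the same in the C7-C1 distance, the charge on C7, the charge on C6 and the charge on C1, all at the transition state. Within each member I compare the two new bonds. At the transition state of the methyl member, C7-C1 is further along than C2-C6. C7-C1 is further along than C2-C6 at the transition state of the chloro member. Where on the path do they stand? The transition state is early in both members. Where does the step end? In the calculation, the reaction energy in electronic energy between the separate, relaxed molecules of the two sides at ωB97M-V/def2-TZVP//B3LYP-D3(BJ)/def2-SVP in the gas phase for the methyl member, -31.5 kcal/mol, and that for the chloro member, -31.8 kcal/mol, are about the same.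

And the C2-C6 distance at the transition state, how does it go with the barrier?

In this pair the lower barrier in electronic energy above the separated molecules at ωB97M-V/def2-TZVP//B3LYP-D3(BJ)/def2-SVP in the gas phase goes with the longer C2-C6 distance at the transition state.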